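Which bonds have to be made and broken in `c1ccc([C:6]#[N+:4][N-:5][C:2](c2cccnc2)=[CH2:3])cc1>>c1ccc([C:6]2=[N:4][N:5]=[C:2](c3cccnc3)[CH2:3]2)cc1`? C6-C3 forms, the one new bond of the step, and the drawing shows no bond that breaks. Along the chain, N5-C2 rises to a double bond, C2-C3 drops to a single bond, and C6-N4 is drawn triple on the left and double on the right.

The step drawn here, read from left to right, is a 1,5-electrocyclisation of an N-vinyl nitrile imine.

What sits on these atoms? A phenyl ring stands on C6, a pyridine ring stands on C2, and C3 is a methylene end. N4 carries the formal plus charge and N5 the formal minus charge. The product is drawn with a five-membered ring.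

How far apart are the two ends of the new bond at the saddle point? The transition state has C6-C3 at 2.42 Å at the transition state, against C6-C3 at 1.51 Å at the product end of the path.

How far has each bond come by then? The charges are IAO charges and the bond orders are of Wiberg's kind, in the IAO basis, at B3LYP-D3(BJ)/def2-SVP. The new link shows a bond order of 0.31 for C6-C3 at the transition state, and C6-C3 stands at 26% of its change in bond order. The bonds of the chain stand at a bond order of 1.27 for N5-C2, a bond order of 1.98 for C6-N4 and a bond order of 1.52 for C2-C3. Where does this place the saddle point? The saddle point is early, and the path runs in one stage.

Does charge gather on either end of the new bond? The calculation has C6 with a charge of 0.06 e at the reactant end of the path and C6 with a charge of 0.05 e at the transition state. Beside these stand C3 with a charge of -0.37 e at the reactant end of the path and C3 with a charge of -0.38 e at the transition state.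

How high is the climb, and where does the step end? Barriers are counted from the minimum at the reactant end of the path; unless something else is named they are given in free energy (harmonic, 1 M), in the gas phase, at ωB97M-V/def2-TZVP//B3LYP-D3(BJ)/def2-SVP. The climb comes out as a barrier of 14.3 kcal/mol in free energy (harmonic, 1 M) above the minimum at the reactant end of the path at ωB97M-V/def2-TZVP//B3LYP-D3(BJ)/def2-SVP in the gas phase. The finished ring comes with a -47.9 kcal/mol reaction energy in free energy (harmonic, 1 M) between the minima at the two ends of the path at ωB97M-V/def2-TZVP//B3LYP-D3(BJ)/def2-SVP in the gas phase.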